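Start with the two molecules as drawn. The diene `C[C:2]([CH:4]=[CH2:3])=[CH2:8]` carries a methyl group on C2, an inner carbon of the four-carbon chain, and ends in two methylene groups, C3 and C8. Its partner `O=C1C[C:9](=[CH2:6])C(=O)O1` is a five-membered cyclic anhydride with a methylene group, C6, hanging outside the ring on C9. C9 itself is a ring carbon, bonded on one side to a carbonyl carbon of the anhydride and on the other to the ring methylene group. In the product `C[C:2]1=[CH:4][CH2:3][CH2:6][C@@:9]2(CC(=O)OC2=O)[CH2:8]1` C9 belongs to both rings, so the product is a spiro compound made of a cyclohexene and the untouched anhydride.

Which bonds must change follows from this comparison. C3-C6 forms and C8-C9 forms. C3-C4, C2-C8 and C6-C9 each drop to a single bond, while C4-C2 rises to a double bond that keeps the methyl group on it. At the saddle point the reacting atoms form a ring of six atoms, and the approach located is the endo one. All geometries, the saddle point and the minima on both sides, were optimised at B3LYP-D3(BJ)/def2-SVP; every other level is a single point on those same structures.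

How high is the climb, and how far does the answer depend on the level named beside it? A word on conventions comes before any energy: unless something else is named, an energy here is an electronic energy at B3LYP-D3(BJ)/def2-SVP in the gas phase, and a barrier is counted from the separated molecules. For this saddle point the calculation gives a barrier of 8.5 kcal/mol in electronic energy above the separated molecules at B3LYP-D3(BJ)/def2-SVP in the gas phase. The ring closure comes with a -47.3 kcal/mol reaction energy in electronic energy between the separate, relaxed molecules of the two sides at B3LYP-D3(BJ)/def2-SVP in the gas phase.

Now the other levels, one name at a time. With the next level the result is a barrier of 11.7 kcal/mol in electronic energy above the separated molecules at M06-2X/6-31G(d)//B3LYP-D3(BJ)/def2-SVP in the gas phase. Set against the geometry's own level, in electronic energy in the gas phase, the change from B3LYP-D3(BJ)/def2-SVP to M06-2X/6-31G(d)//B3LYP-D3(BJ)/def2-SVP raises the barrier, counted from the separated molecules, by 3.1 kcal/mol. Turning to the third name, one finds a barrier of 10.0 kcal/mol in electronic energy above the separated molecules at PBE0-D3(BJ)/def2-TZVP//B3LYP-D3(BJ)/def2-SVP in the gas phase, and in electronic energy in the gas phase, the change from B3LYP-D3(BJ)/def2-SVP to PBE0-D3(BJ)/def2-TZVP//B3LYP-D3(BJ)/def2-SVP raises the barrier, counted from the separated molecules, by 1.4 kcal/mol.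

The last two levels share a name in front and differ in the basis set behind it. What does each say? The single point with the first of these basis sets yields a barrier of 14.9 kcal/mol in electronic energy above the separated molecules at ωB97X-D/6-311+G(d,p)//B3LYP-D3(BJ)/def2-SVP in the gas phase; here in electronic energy in the gas phase, the change from B3LYP-D3(BJ)/def2-SVP to ωB97X-D/6-311+G(d,p)//B3LYP-D3(BJ)/def2-SVP raises the barrier, counted from the separated molecules, by 6.4 kcal/mol. With the second basis set the computed value is a barrier of 16.9 kcal/mol in electronic energy above the separated molecules at ωB97X-D/def2-TZVP//B3LYP-D3(BJ)/def2-SVP in the gas phase, and in electronic energy in the gas phase, the change from B3LYP-D3(BJ)/def2-SVP to ωB97X-D/def2-TZVP//B3LYP-D3(BJ)/def2-SVP raises the barrier, counted from the separated molecules, by 8.4 kcal/mol.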